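Can you take me through these two reactions side by side, starting from the atoms that carry the labels?

Gladly. The drawing to start from is `[H]/N=C(\C[CH:9]=O)[C:8](O)=[O:5]>>[H]/N=C1\C[C:9](=O)[O:5][CH:8]1O`. Call it the first reaction. C9 is an aldehyde carbon: it carries a double-bonded oxygen, the hydrogen H9 and a link to a methylene carbon. H9 is therefore the aldehyde hydrogen. C8 is the carbon of a carboxylic acid group, with a hydroxyl group on it and O5 double-bonded to it. O5 is the carbonyl oxygen of that acid. The methylene carbon and C8 both hang on one carbon that has a double bond to a nitrogen, and that nitrogen bears a hydrogen, which makes this part of the molecule an imine.

Now read across the arrow. In the product C8 holds the former H9, its hydroxyl group and O5, and O5 is bonded to C9. C9 keeps its double-bonded oxygen and has lost H9, so it has become the carbonyl carbon of a lactone. Four bonds change. C8-H9 forms. C9-O5 forms. C9-H9 breaks. C8-O5 drops to a single bond. The reacting atoms C8, H9, C9 and O5 form a ring of four atoms at the saddle point. Walk around the product and you pass C9, O5, C8, the imine carbon and the methylene carbon, and then you are back at C9: a ring of five atoms. That ring is what is new at the end, with the ester link inside it. The aldehyde group and the acid group are gone, while the imine group and the methylene group stand unchanged.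

The other drawing is `C[C:3](C)=[CH:7][CH:10](O)[NH:6]C>>C[C:3](C)(/[CH:7]=[CH:10]/O)[NH:6]C`. Call it the second reaction. C3 is an alkene carbon with two methyl groups on it. C7 is its partner in the carbon-carbon double bond and carries a hydrogen. C10 is the saturated carbon next to C7, and it bears a hydrogen, a hydroxyl group and N6. N6 is an amine nitrogen with a hydrogen and a methyl group on it.

Across the arrow, N6 stands on C3 and has left C10. C3-N6 forms and N6-C10 breaks. C3-C7 drops to a single bond, and C10-C7 rises to a double bond. The reacting atoms C3, C7, C10 and N6 form a ring of four atoms at the saddle point. In the product C3 carries its two methyl groups, C7 and N6. C10 keeps its hydroxyl group and now sits in the double bond, which makes the product an enol. The chain stays open, and no ring appears on either side of the arrow.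

Lay the two drawings next to each other. In each, one atom leaves one carbon and ends on another carbon. The atom that travels is a hydrogen in the first reaction and an amine nitrogen in the second reaction. A ring closes in the first reaction and none closes in the second reaction. The two molecules differ in much else: the first reaction's reactant holds four carbons and three oxygens, the second reaction's reactant six carbons and one oxygen, and their functional groups have little overlap in the drawings. Seen side by side, in the first reaction a hydrogen is among the atoms whose bonds form or break, in the second reaction none is; both start from one molecule and end as one; the two are paired because their electronic barriers lie within 5.0 kcal/mol, their heavy atoms within three, they share no molecule and are not of one class.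

In the first reaction's reactant the hydrogens sit on the imine nitrogen, the methylene carbon, the aldehyde carbon and the hydroxyl oxygen of the acid group. The second reaction's reactant carries its hydrogens on the three methyl groups, on C7 and C10, on N6 and on the hydroxyl oxygen.

Each barrier is counted from the minimum at the reactant end of the path; all stand at ωB97M-V/def2-TZVP on geometries from B3LYP-D3(BJ)/def2-SVP in the gas phase. Temperature 298.15 K; zero-point and thermal terms from a frequency calculation at B3LYP-D3(BJ)/def2-SVP.

The first reaction's barrier in kcal/mol: electronic energy 65.6; with zero-point energy 62.6; enthalpy 62.0; free energy (harmonic, 1 atm) 64.2; free energy (low modes after Grimme, 1 M) 63.6.

The barrier of the second reaction, kind by kind, in kcal/mol: 64.7 (electronic energy), 62.9 (with zero-point energy), 62.3 (enthalpy), 64.4 (free energy, harmonic, 1 atm), 63.9 (free energy, low modes after Grimme, 1 M).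

From 1 atm to 1 M neither free-energy barrier moves: in each reaction one species becomes one saddle point. Apart from the standard state, the last step moves the first reaction's barrier by -0.6 and the second's by -0.5 kcal/mol: the low modes' treatment after Grimme.

In electronic energy and in free energy (low modes after Grimme, 1 M) alike the two barriers lie within 1.0 kcal/mol of each other.

Zero-point energy changes the first reaction's barrier less the second's by -1.2, the step to enthalpy by 0.0, the step to free energy by +0.1 and the last step by -0.1 kcal/mol: -1.2 kcal/mol in all, from +0.9 kcal/mol in electronic energy to -0.3 kcal/mol in free energy (low modes after Grimme, 1 M); a plus raises the first reaction's barrier against the second's.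

The largest of the four parts is that of zero-point energy; in 74 of every 100 pairs of this kind (a hydrogen at the changing bonds in one reaction alone; both from one molecule to one) chosen as this one is, computed alike, in which one step leads at all, the same step leads.

Adding zero-point energy moves the first reaction's barrier by -3.0 and the second reaction's by -1.8 kcal/mol: the first reaction's step is the lower.

C9-H9 breaks at the aldehyde group, the tip of the chain that runs from the imine carbon through the methylene carbon.

As drawn, the first reaction starts with five bonds to hydrogen, the second with thirteen.

Above 2,500 cm-1 the first reaction has five modes in the reactant and four at the saddle point, the second thirteen and thirteen; in both the first count equals the number of bonds to hydrogen atoms; the first reaction has one such mode fewer at its saddle point and one bond to hydrogen that breaks, C9-H9; the second reaction has none fewer and none that breaks.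

Of the two zero-point steps the modes above 2,500 cm-1 give -4.1 in the first reaction and -0.3 kcal/mol in the second, the lower in the first reaction; all other modes together give +1.1 in the first and -1.5 kcal/mol in the second.

As in 79 of 100 pairs of this kind, the reaction with a hydrogen among the atoms whose bonds form or break has the lower zero-point step; this share is counted over all pairs of the kind, and asks only which zero-point step is the lower.

The modes above 2,500 cm-1 are the stretches of the bonds to hydrogen; in the first reaction the hydrogen whose bond breaks has no such stretch at the saddle point, and that stretch's zero-point energy comes off the barrier; of the gap of 3.8 kcal/mol that the modes above 2,500 cm-1 put between the two zero-point steps, all other modes together close 2.6 kcal/mol again.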